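I read the dipole first: `C/[N+:6]([CH2-:5])=[CH:8]/[C:9](C)=O`. As drawn, N6 carries a methyl and the plus charge, C5 is a methylene end with the minus charge, and C8 has a double bond to N6. C8 also carries the acetyl group, with C9 as its carbonyl carbon. The alkene is `C/[CH:7]=[CH:3]\C(F)(F)F`. C7 bears a methyl and C3 bears a trifluoromethyl group. The whole step for the acetyl member is drawn as `C/[N+:6]([CH2-:5])=[CH:8]/[C:9](C)=O.C/[CH:7]=[CH:3]\C(F)(F)F>>C[N:6]1[CH2:5][C@H:7](C)[C@H:3](C(F)(F)F)[C@H:8]1[C:9](C)=O`. Two bonds must form: C8-C3 and C5-C7. The product as drawn has a ring of five atoms.

Now the one change. The other dipole is `C=C/[CH:8]=[N+:6](/C)[CH2-:5]`, with a vinyl group on C8 where the acetyl group stood. The alkene stays the same. So the varied group sits directly on a reacting atom, at one end of the dipole.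

Now the blind forecast, made before any number. The forecaster reasoned that the acetyl group would pull electron density out of the dipole. It reasoned that this would stabilize the unreacted dipole and lower its filled orbital. The trifluoromethyl alkene would then be a poorer match for that orbital. The forecaster expected the vinyl group to extend the conjugation without withdrawing density. It expected the vinyl member to have the lower barrier, by a margin arising mainly from that stabilization of the acetyl dipole.

The setting, unless another is named: electronic energy, ωB97M-V/def2-TZVP//B3LYP-D3(BJ)/def2-SVP, the gas phase, with a barrier measured from the separated molecules. The blind forecast that the vinyl member would have the lower barrier holds: the barrier in electronic energy above the separated molecules at ωB97M-V/def2-TZVP//B3LYP-D3(BJ)/def2-SVP in the gas phase for the vinyl member, -2.1 kcal/mol, is lower than that for the acetyl member, 2.2 kcal/mol. With the vinyl group on C8, the barrier in electronic energy above the separated molecules at ωB97M-V/def2-TZVP//B3LYP-D3(BJ)/def2-SVP in the gas phase of the vinyl member lies 4.3 kcal/mol below that of the acetyl member. The blind forecast of 4.0 kcal/mol for the gap by which the vinyl member would lie below the other, both barriers taken in electronic energy above the separated molecules at ωB97M-V/def2-TZVP//B3LYP-D3(BJ)/def2-SVP in the gas phase, came out 0.3 kcal/mol too small, which counts as a hit. I check the level that built the geometries too, where the barrier in electronic energy above the separated molecules at B3LYP-D3(BJ)/def2-SVP in the gas phase for the acetyl member, -3.8 kcal/mol, is higher than that for the vinyl member, -6.2 kcal/mol.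

I turn to the transition states. By bond order is meant the Wiberg bond order in the IAO basis, by charge the IAO charge, at B3LYP-D3(BJ)/def2-SVP. How far have the two forming bonds come? On average the two forming bonds stand at 28% of their change in bond order at the transition state of the acetyl member, and on average the two forming bonds stand at 23% of their change in bond order at the transition state of the vinyl member. The transition state is early in both members.

The varied group sits on C8, so I take C8-C3 now. At its dipole end, the charge on C8 at the transition state of the acetyl member, -0.18 e, is more negative than that at the transition state of the vinyl member, -0.11 e. On C3 I find -0.24 e on C3 at the transition state of the acetyl member and -0.26 e on C3 at the transition state of the vinyl member.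

I move to C5-C7 and start from its alkene end. The two members are about the same in the charge on C7 and the synchronicity, all at the transition state.

Where does the step end? The reaction energy in electronic energy between the separate, relaxed molecules of the two sides at ωB97M-V/def2-TZVP//B3LYP-D3(BJ)/def2-SVP in the gas phase for the vinyl member, -70.7 kcal/mol, is lower than that for the acetyl member, -58.7 kcal/mol.

That leaves C5, the atom joined to N6 at the other end of the dipole from C8. The charge on C5 at the transition state of the vinyl member, -0.26 e, is more negative than that at the transition state of the acetyl member, -0.21 e.

Does the charge on C5 at the transition state go along with the barrier?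

In this pair the lower barrier in electronic energy above the separated molecules at ωB97M-V/def2-TZVP//B3LYP-D3(BJ)/def2-SVP in the gas phase goes with the more negative charge on C5 at the transition state.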